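`COC(=O)[CH:1]=[N+:2]=[N-:5].c1cc(C[C:9]#[CH:4])co1>>COC(=O)[C@@H:1]1[N:2]=[N:5][C:9](Cc2ccoc2)=[CH:4]1`

`CC(=O)[CH:1]=[N+:2]=[N-:5].c1cc(C[C:9]#[CH:4])co1>>CC(=O)[C@@H:1]1[N:2]=[N:5][C:9](Cc2ccoc2)=[CH:4]1`

The two reactions shown share their class: either one, taken from left to right as drawn, is a 1,3-dipolar cycloaddition of a diazo compound to an alkyne.

Single change between the two: the methoxycarbonyl member carries a methoxycarbonyl group on C1, the acetyl member an acetyl group there. Left-hand side, each member: a diazo compound and an alkyne. In the diazo compound, C1 holds that group and one hydrogen and is doubly bonded to N2, which carries the positive formal charge; N5, at the end of the chain, carries the negative one. The alkyne has its triple bond between C4, which holds a hydrogen, and C9, which holds a methylene linked to a furan ring. Right-hand side, each member: one neutral molecule with a five-membered ring running C1, N2, N5, C9, C4 and back to C1. For both members, two bonds form: C1-C4 and N5-C9. No bond is lost outright. C1-N2 drops to a single bond. C4-C9 is a triple bond on the left-hand side and a double bond on the right-hand side. The changed group sits directly on C1, an atom whose bonds change, on both sides: on the left on the diazo carbon, on the right on the ring carbon bonded to N2 and C4.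

The structures of reactants and products were optimised once, at B3LYP-D3(BJ)/def2-SVP, and both levels use them; one definition serves both members: right-hand side less left-hand side, taken between the separate, relaxed molecules of the two sides; two reaction energies within 1.0 kcal/mol of each other are too close to call; otherwise the more negative one is named as the lower; the reaction energies compared are electronic ones, for the gas phase.

The reaction energies at B3LYP-D3(BJ)/def2-SVP are -47.3 kcal/mol (the methoxycarbonyl member) and -48.6 kcal/mol (the acetyl member), so that the acetyl member lies 1.3 kcal/mol lower.

At ωB97M-V/def2-TZVP the methoxycarbonyl member shows a reaction energy of -49.1 kcal/mol, the acetyl member one of -51.3 kcal/mol: the acetyl member is lower in reaction energy by 2.2 kcal/mol.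

Run the acetyl member's reaction forwards and the methoxycarbonyl member's backwards, on paper: the energy of that exchange is the acetyl member's reaction energy less the methoxycarbonyl member's.

The step from B3LYP-D3(BJ)/def2-SVP to ωB97M-V/def2-TZVP changes the reaction energy of the methoxycarbonyl member by -1.8 kcal/mol and that of the acetyl member by -2.7 kcal/mol; that takes the difference from -1.3 kcal/mol to -2.2 kcal/mol: a change of 0.9 kcal/mol.

Within the class (329 counted pairs from 315 reactions), 0.5 kcal/mol is the median size of a difference's change, 2.5 kcal/mol that of a reaction energy's shift; in eight pairs out of ten the change is 1.6 kcal/mol or less; for the 261 pairs that can be ranked at B3LYP-D3(BJ)/def2-SVP, the ranking at ωB97M-V/def2-TZVP is the same in 236, reversed in 6 and too close to call in 19; this pair was itself counted.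

For one more pair from the class, the difference at B3LYP-D3(BJ)/def2-SVP serves as the estimate at ωB97M-V/def2-TZVP, to within 1.6 kcal/mol eight times out of ten; the lower member stays the lower in 236 of 261 pairs that can be ranked; single reaction energies are shifted at least twice as much, 2.5 kcal/mol against 0.5 kcal/mol in the median; whether either level is right in itself, these counts do not say.

In this pair the difference changes by 0.9 kcal/mol, within the rule's 1.6 kcal/mol; the acetyl member stays the lower member, at B3LYP-D3(BJ)/def2-SVP and at ωB97M-V/def2-TZVP.

How often such an estimate holds was counted on some computed cases of the class; for further cases it may hold less often.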